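`C[CH:2]=[CH2:3].[H]/N=[CH:9]\[NH2:1]`

Two bonds have to form, C3-C9 and C2-N1, and one has to break, N1-C9. The alkene `C=CC` is thereby inserted between the amino nitrogen and the imine carbon of `[H]/N=C\N`, as the labelled reaction `C[CH:2]=[CH2:3].[H]/N=[CH:9]\[NH2:1]>>[H]/N=[CH:9]\[CH2:3][CH:2](C)[NH2:1]` displays, and the reacting atoms form a ring of four atoms at the transition state. In the second member the amidine partner is `[H]/N=[CH:9]\[NH:1]N`. One hydrogen on N1 is replaced by an amino group, and nothing else is altered. The varied group thus sits directly on an atom that takes part in a forming bond and in the breaking bond. What does this change do to the barrier? How far has each bond at N1 come in each member, and where does the charge sit?

On conventions, energies are given in electronic energy at ωB97M-V/def2-TZVP//B3LYP-D3(BJ)/def2-SVP in the gas phase, unless something else is named, and a barrier is counted from the complex of the two partners. According to the calculation, going from the hydrogen member to the amino member lowers the barrier in electronic energy above the complex of the two partners at ωB97M-V/def2-TZVP//B3LYP-D3(BJ)/def2-SVP in the gas phase by 2.1 kcal/mol, from 65.3 kcal/mol to 63.2 kcal/mol. For the end of the step, the reaction energy in electronic energy between the minima at the two ends of the path at ωB97M-V/def2-TZVP//B3LYP-D3(BJ)/def2-SVP in the gas phase for the hydrogen member, -9.6 kcal/mol, and that for the amino member, -9.4 kcal/mol, are about the same.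

The transition states are described through bond orders and charges, and by bond order is meant the Wiberg bond order in the IAO basis, by charge the IAO charge, at B3LYP-D3(BJ)/def2-SVP. As to their place on the path, the transition state is central in both members. N1 carries the varied group. The bond to ask about next is C2-N1, for which the share of its change in bond order that C2-N1 has made at the transition state of the hydrogen member, 48%, is smaller than that at the transition state of the amino member, 57%. For the other bond at N1 and for the alkene carbon that N1 attacks, the two members are about the same in the share of its change in bond order that N1-C9 has made and the charge on C2, all at the transition state. Within each member the two bonds at N1 can be set against each other: at the transition state of the hydrogen member, N1-C9 is less advanced than C2-N1, and at the transition state of the amino member, C2-N1 is further along than N1-C9. The remaining bond is C3-C9, at the far side of the ring from the varied group, and here the share of its change in bond order that C3-C9 has made at the transition state of the amino member, 41%, is smaller than that at the transition state of the hydrogen member, 60%. In the hydrogen member, C3-C9 is further along than N1-C9 at the transition state of the hydrogen member.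

The charges on the reacting atoms come next. At the substituted nitrogen itself, the charge on N1 at the transition state of the amino member, -0.13 e, is more positive than that at the transition state of the hydrogen member, -0.42 e. At the imine carbon, the charge on C9 at the transition state of the hydrogen member, 0.13 e, is more positive than that at the transition state of the amino member, 0.10 e. At the methylene end of the alkene, the charge on C3 at the transition state of the hydrogen member, -0.37 e, is more positive than that at the transition state of the amino member, -0.48 e. Which charge goes with the barrier in this pair?

In this pair the lower barrier in electronic energy above the complex of the two partners at ωB97M-V/def2-TZVP//B3LYP-D3(BJ)/def2-SVP in the gas phase goes with the more negative charge on C3 at the transition state.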